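`C[C@H:6]([CH:1]=[CH2:3])[O:4][C:7](C)=[CH2:5]`

I start with the ring of atoms in which the bonds change. I walk it: C3, C1, C6, O4, C7, C5. In the reactant `C[C@H:6]([CH:1]=[CH2:3])[O:4][C:7](C)=[CH2:5]` these six atoms form an open chain, and C3 and C5 are its two ends. Both ends are terminal methylene carbons.

Now the bonds, one at a time. C5-C3 forms. O4-C6 breaks. C7-O4 rises to a double bond. C6-C1 rises to a double bond. C5-C7 drops to a single bond. C1-C3 drops to a single bond. I write the result: `C/[CH:6]=[CH:1]/[CH2:3][CH2:5][C:7](C)=[O:4]`. A methyl ketone at one end, an alkene carrying a methyl group at the other. I commit to that.

At the saddle point the reacting atoms form a ring of six, and its shape is boat. The saddle point and the minima on both sides were optimised at B3LYP-D3(BJ)/def2-SVP. Every other level here is a single point on those structures.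

What is open? How high is the barrier at the geometry's own level? What does each of the other levels make of it? What does the dispersion term do? What energy separates the two sides?

I need a convention before any energy: what follows is electronic energy at B3LYP-D3(BJ)/def2-SVP in the gas phase wherever nothing else is named, with each barrier counted from the reactant at its lowest located minimum.

Barriers come before anything else. I take the geometry's own level, then the same level stripped of its dispersion term, then the remaining one: keeping the structures of the saddle point and of the minima on both sides as B3LYP-D3(BJ)/def2-SVP gave them, the barrier in electronic energy above the reactant at its lowest located minimum in the gas phase is 27.4 kcal/mol at B3LYP-D3(BJ)/def2-SVP, 29.8 kcal/mol at B3LYP/def2-SVP and 32.7 kcal/mol at ωB97X-D/6-311+G(d,p).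

Next the reaction energies, in the same order. At the geometry's own level the calculation finds a reaction energy of -20.1 kcal/mol in electronic energy between the separate, relaxed molecules of the two sides at B3LYP-D3(BJ)/def2-SVP in the gas phase. The second level has a reaction energy of -20.9 kcal/mol in electronic energy between the separate, relaxed molecules of the two sides at B3LYP/def2-SVP//B3LYP-D3(BJ)/def2-SVP in the gas phase. The third yields a reaction energy of -22.0 kcal/mol in electronic energy between the separate, relaxed molecules of the two sides at ωB97X-D/6-311+G(d,p)//B3LYP-D3(BJ)/def2-SVP in the gas phase.

Now the shifts against the geometry's own level. On the dispersion term: at B3LYP-D3(BJ)/def2-SVP, in electronic energy, the D3(BJ) dispersion term lowers the barrier, counted from the reactant at its lowest located minimum, by 2.4 kcal/mol. For the remaining level, going from B3LYP-D3(BJ)/def2-SVP to ωB97X-D/6-311+G(d,p)//B3LYP-D3(BJ)/def2-SVP, in electronic energy in the gas phase, raises the barrier, counted from the reactant at its lowest located minimum, by 5.3 kcal/mol.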